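`Fc1c(F)c(F)c(N2[CH2:4][CH:2]=[CH:9][CH2:6]2)c(F)c1F`

The ring nitrogen, which carries a pentafluorophenyl group, stands between the two methylene carbons C4 and C6 in the reaction as drawn: `Fc1c(F)c(F)c(N2[CH2:4][CH:2]=[CH:9][CH2:6]2)c(F)c1F>>Fc1c(F)c(F)c(-n2[cH:4][cH:2][cH:9][cH:6]2)c(F)c1F.[H][H]`.

The step drawn here, read from left to right, is a loss of dihydrogen from a five-membered ring (a 1,4-elimination across the ring).

What is the reactant? The molecule `Fc1c(F)c(F)c(N2CC=CC2)c(F)c1F` is a dihydropyrrole with the pentafluorophenyl group on its nitrogen. Its ring has five members, one nitrogen and four carbons. The benzene ring attached to that nitrogen carries five fluorine atoms, one on each of its other carbons.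

What surrounds the reacting carbons? C4 is bonded to the ring nitrogen, to C2 and to two hydrogens, one of which is H4. C6 is bonded to the ring nitrogen, to C9 and to two hydrogens, one of which is H6. C2 and C9 each bear one hydrogen, and the double bond of the five-membered ring joins these two carbons.

Which bonds to hydrogen change? Two bonds break: H4-C4 and C6-H6. One bond forms: H4-H6. It joins the hydrogen taken from C4 to the hydrogen taken from C6, and the pair departs as the molecule `[H][H]`.

What becomes of the carbon chain of the ring? C4-C2 rises to a double bond. C9-C6 rises to a double bond. C2-C9 drops to a single bond.

What is new in the product? The molecule `Fc1c(F)c(F)c(-n2[cH:4][cH:2][cH:9][cH:6]2)c(F)c1F` is a pyrrole with the pentafluorophenyl group on its nitrogen, and C4 and C6 now each bear one hydrogen. The five carbon-fluorine bonds stand as drawn on both sides of the reaction.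

B3LYP-D3(BJ)/def2-SVP for energies, geometries and harmonic frequencies alike, an ideal gas at 298.15 K and 1 atm; in this class one molecule passes through the saddle point, and barriers count from the reactant at its lowest located minimum.

Added here are the changes in zero-point energy and thermal enthalpy and the entropy term, which is minus the temperature times the change in entropy.

53.0 kcal/mol in electronic energy, 49.0 kcal/mol in free energy: a correction of -4.0 kcal/mol.

Over 159 counted reactions of the class: a median of -4.1 kcal/mol, -4.8 kcal/mol to -3.7 kcal/mol for four in five; here it lies inside that range.

A margin of 0.7 kcal/mol around the electronic barrier less 4.1 kcal/mol took in at least four in five of these reactions: keep it for a further reaction.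

For this reaction the median correction gives 48.9 kcal/mol, the computed barrier 49.0 kcal/mol: a gap of 0.1 kcal/mol, inside the margin.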